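I start with the drawing. `c1cn(CC[C@H](C(N2CCC(CC2)C)=O)NS(=O)(=O)c2cc(Cl)c(c(Cl)c2)N)[c:8](n1)[Cl:3].C1[NH:7]CCC1>>c1cn[c:8]([NH+:7]2CCCC2)n1CC[C@H](C(=O)N1CCC(C)CC1)NS(=O)(=O)c1cc(Cl)c(N)c(Cl)c1.[Cl-:3]` On the left, C8 sits in a five-membered ring between two ring nitrogens and carries Cl3. One of those ring nitrogens bears a two-carbon chain, which runs on to a stereocentre with an amide group and a sulfonamide nitrogen on it. The other ring nitrogen bears no substituent. N7 is the ring nitrogen of the pyrrolidine and has one hydrogen on it. On the right, C8 is bonded to N7, N7 has a positive formal charge and keeps its hydrogen, and Cl3 stands apart as an anion. Two bonds change: C8-N7 forms and C8-Cl3 breaks.

What happens here is an attack of a neutral amine on a heteroaryl carbon that carries chlorine.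

What I want now is the barrier of this step. How high is it? In which kind of energy do I quote it? From where do I count it? One saddle point can carry several numbers, and I take them one at a time.

I fix the convention here: values are gas-phase electronic energy, counted from the separated molecules, if nothing else is said. Behind both geometries and energies stands the neural network potential OrbMol v2. For this saddle point the computation shows a 17.2 kcal/mol barrier, in electronic energy, above the separate molecules. The path started from a single initial conformer.

Now the kind of energy. I take bare electronic energy as my base and go on to free energy. Its low modes are treated after Grimme: the entropy of each vibration lies between that of a harmonic oscillator and that of a free rotor, the softer vibrations sit closer to the rotor, and zero-point energy and enthalpy stay harmonic. The barrier measured from the separate molecules goes up by 16.0 kcal/mol once free energy (298 K and 1 atm, Grimme's treatment of low modes) is used instead of electronic energy. I write down a 33.2 kcal/mol barrier, in free energy, above the isolated molecules.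

Next question: from where do I count? Two partners offer two zeros, the molecules apart or the pair they form. I turn to the second zero. From the two partners' complex the electronic barrier is 10.1 kcal/mol higher than from the separate molecules. The saddle point then carries a 27.3 kcal/mol barrier, in electronic energy, above the complex of the two partners. In free energy I note a 29.4 kcal/mol barrier, in free energy, above the two partners' complex.

Where does the step lead? This step has a reaction energy of -16.3 kcal/mol, in electronic energy, between the path's two minima, where the products remain together as an ion pair (from the complex, not from the isolated molecules). The potential approximates ωB97M-V with def2-TZVPD. A shift fitted to DFT on steps of this kind lowered the energy of the saddle point by three tenths of a kcal/mol.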